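What could the forecaster see, and what not? It saw the two structures, the labels on the reacting atoms, the bonds that change, the level of theory and the medium. It saw no energy, no length and no charge from the calculation.

What was drawn? The step is `CC[Si:5](C)(C)[CH2:2][C:3]#[N:9]>>CC[Si:5](C)(C)[N:9]=[C:3]=[CH2:2]`. The step drawn here, read from left to right, is a 1,3 shift of silicon from carbon to nitrogen in alpha-silyl nitriles.

What can be read off that drawing? On the left, Si5 carries an ethyl group and two methyl groups, and it is bonded to the methylene carbon C2. C2 is bonded to C3, the carbon of the cyano group, and C3 ends in N9. On the right, the same silyl group is bonded to N9, and the chain of C2, C3 and N9 is cumulated, with a terminal methylene at C2. At silicon, Si5-N9 forms and Si5-C2 breaks. In the chain, C2-C3 rises to a double bond and C3-N9 drops to a double bond.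

What should the saddle point look like, judged from these drawings alone? The forecaster reasoned that a large and polarizable silicon could accept a fifth partner. It pictured silicon over the cyano unit in contact with both C2 and N9. The forecaster argued that the two ends should lie close in energy. It reasoned that a somewhat stronger bond to nitrogen would be offset by the less stable cumulated unit. It concluded that the transition state would be central. The forecaster expected Si5-C2 to be stretched well beyond its normal length. It expected Si5-N9 to be longer than a normal bond by a similar fraction. The forecaster thought the barrier would stay within thermal reach for a neutral molecule.

How far does silicon stand from the carbon it leaves? The calculation opens with Si5-C2 measuring 1.93 Å at the reactant end of the path. Next comes Si5-C2 measuring 2.44 Å at the transition state. The forecast of 2.25 Å for Si5-C2 was 0.19 Å too short.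

And how far from the nitrogen it reaches? The forming bond offers two values, Si5-N9 measuring 1.77 Å at the product end of the path and Si5-N9 measuring 2.35 Å at the transition state. The forecast of 2.10 Å for Si5-N9 was 0.25 Å too short.

How much of each bond has changed by the time the top of the path is reached? By bond order is meant the Wiberg bond order in the IAO basis, by charge the IAO charge, at B3LYP-D3(BJ)/def2-SVP. The two bonds at silicon show an Si5-N9 bond order of 0.19 at the transition state and an Si5-C2 bond order of 0.23. The chain of C2, C3 and N9 shows a C2-C3 bond order of 1.30 and a C3-N9 bond order of 2.36. Si5-N9 has covered 21% of the way to its product bond order, while Si5-C2 has covered 73% of the way to its product bond order. The two forming and breaking bonds have made 47% of their change in bond order on average. The computed structure also carries a synchronicity of 0.44 at the transition state. At the transition state, Si5-N9 is less advanced than Si5-C2. As for the sequence, along the path Si5-C2 changes before Si5-N9. The blind forecast that the transition state would be central holds: the transition state is central.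

What happens to the charges on the atoms of the shift? For the migrating atom the calculation holds a charge of 1.12 e on Si5 at the reactant end of the path and a charge of 1.26 e on Si5 at the transition state. The nitrogen has a charge of -0.26 e on N9 at the reactant end of the path and a charge of -0.37 e on N9 at the transition state. The methylene carbon has a charge of -0.56 e on C2 at the reactant end of the path and a charge of -0.56 e on C2 at the transition state.

What shape has the path? The path runs in one stage.

That leaves the energies, and how high the climb is. What follows is electronic energy at ωB97M-V/def2-TZVP on geometries from B3LYP-D3(BJ)/def2-SVP in the gas phase, with each barrier counted from the minimum at the reactant end of the path, wherever nothing else is named. For the whole step the calculation has a 9.1 kcal/mol reaction energy at ωB97M-V/def2-TZVP//B3LYP-D3(BJ)/def2-SVP in the gas phase, in electronic energy, between the minima at the two ends of the path. At this level the two ends lie further apart in energy than the forecaster expected, with the product the higher. Keeping the structures of the saddle point and of the minima on both sides as B3LYP-D3(BJ)/def2-SVP gave them, the barrier in electronic energy above the minimum at the reactant end of the path in the gas phase is 55.0 kcal/mol at B3LYP-D3(BJ)/def2-SVP, 53.9 kcal/mol at B3LYP-D3(BJ)/6-31G(d), 57.9 kcal/mol at ωB97X-D/def2-SVP, 54.8 kcal/mol at ωB97X-D/def2-TZVP and 52.5 kcal/mol at ωB97M-V/def2-TZVP. The blind forecast of 32.0 kcal/mol for the barrier in electronic energy above the minimum at the reactant end of the path at ωB97M-V/def2-TZVP//B3LYP-D3(BJ)/def2-SVP in the gas phase was 20.5 kcal/mol too low.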